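How does the barrier of the step `[H]/N=[CH:8]/[NH:4]C(=O)C(=C)C>>C=C(C)C(=O)[N:4]=[C:8]=N.[H][H]` differ between two kinds of calculation, and what is to be allowed for on a next step of its class? In this step, N4 carries a hydrogen, H4, and the carbonyl carbon of a methacryloyl group, whose alkene carbon bears a methyl group and a terminal methylene. Its neighbour C8 carries a hydrogen, H8, and a doubly bonded imine nitrogen that has a hydrogen of its own. By its class are meant the steps of two public data sets, computed anew, that share its pattern of bonds formed, broken and changed in order between the same elements.

The reactant is an acylated formamidine: one carbon, C8, stands between two nitrogens, the imine nitrogen on one side and the amide nitrogen N4 on the other. The two hydrogens that react sit on the two bonded atoms N4 and C8. As drawn, two bonds break and one forms: C8-H8 breaks, N4-H4 breaks, and H4-H8 forms. The pair H8 and H4 leaves as molecular hydrogen, the second product. N4-C8 rises to a double bond in the same step. At the saddle point the reacting atoms N4, C8, H8 and H4 form a ring of four atoms. The carbonyl group, the alkene and its methyl group stand unchanged on both sides of the reaction, and the imine nitrogen keeps its hydrogen. The organic product is an acyl carbodiimide, and its new feature is the cumulated unit of nitrogen, carbon and nitrogen: C8 now bears double bonds to both nitrogens, and N4 bears the acyl group and C8 alone.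

Both barriers are electronic energies in the gas phase, counted from the minimum at the reactant end of the path, on geometries from B3LYP-D3(BJ)/def2-SVP. -0.9 kcal/mol: by so much this step's barrier moves from M06-2X/def2-TZVP, 97.4 kcal/mol, to ωB97M-V/def2-TZVP, 96.5 kcal/mol. Its class, 52 steps computed alike, has a median of -1.1 kcal/mol for that change, with eight of ten from -1.6 kcal/mol to -0.6 kcal/mol: this step lies inside that span. For a next step of this class computed alike: add the class's median to the barrier at M06-2X/def2-TZVP and allow for 0.5 kcal/mol: in eight of ten or more of these steps the sum lay that near the barrier at ωB97M-V/def2-TZVP. For this step the sum is 96.3 kcal/mol and the barrier at ωB97M-V/def2-TZVP 96.5 kcal/mol: 0.2 kcal/mol apart, within the allowance; with nothing added the two barriers lie 0.9 kcal/mol apart; this step is itself among the 52 steps counted.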